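`CO[C:1]1=[N:7][C@H:4](Br)[CH2:5]1`

The bond that has to break is C5-C4, in the reaction as drawn: `CO[C:1]1=[N:7][C@H:4](Br)[CH2:5]1>>CO[C:1](/[N:7]=[CH:4]/Br)=[CH2:5]`. As drawn, from left to right, this step is a four-electron ring opening of a 1-azetine.

The reactant `COC1=N[C@H](Br)C1` is a four-membered ring of three carbons and one nitrogen. With labels it reads `CO[C:1]1=[N:7][C@H:4](Br)[CH2:5]1`. Going round the ring, C1 carries a methoxy group and is joined by a double bond to N7. N7 bears no substituent and is joined by a single bond to C4. C4 carries a bromine and a hydrogen, and it is the one stereocentre of the molecule. C4 is joined by a single bond to C5, a methylene carbon with two hydrogens, and C5 is joined by a single bond back to C1. Every bond of the ring changes in this step.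

The product `C=C(/N=C/Br)OC` has no ring. It is an open chain, labelled `CO[C:1](/[N:7]=[CH:4]/Br)=[CH2:5]`, with C5 at one end as a terminal methylene, then C1, then N7, then C4 at the other end. The methoxy group stays on C1, and the bromine and the hydrogen stay on C4. C5 keeps its two hydrogens, so no hydrogen moves and no atom joins or leaves: reactant and product are isomers. C4 is no longer a stereocentre in the drawing.

Bond by bond, C5-C4 breaks, and the ring opens there. No new connection between atoms forms. C5-C1 rises to a double bond. N7-C4 rises to a double bond. C1-N7 drops to a single bond. The product thus has two double bonds, C5-C1 and N7-C4, joined through the single bond C1-N7. The methoxy group sits on C1, the atom between C5 and N7. The bromine sits on C4, at one end of the breaking bond C5-C4, and the other end, C5, bears hydrogens alone.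

A bond's progress is the share made of its change in Wiberg bond order from end to end of the path; the energies, electronic, in the gas phase, at B3LYP-D3(BJ)/def2-SVP, count from the minimum at the reactant end of the path. 32.9 kcal/mol up to the saddle point, +3.9 kcal/mol from end to end of the path. The saddle point in numbers: C5-C4 2.15 Å (bond order 0.53). At the saddle point the breaking bond has come 50% of its way; its class, 284 steps computed alike, has a median of 46%, with eight of ten from 44% to 50%: this step lies at the upper edge of that span, within a point of its end. Halved at the median of their reaction energies, -6.2 kcal/mol, these steps show a median of 45% at the saddle points of the more downhill half and of 47% in the other half: in this class the bonds have come less far at the saddle points of the more downhill steps; this step is of the less downhill half. Taken class by class, 87 classes computed alike: the classes' saddle points lie at a median of 27% in the third with the most downhill median reaction energies (-107.9 kcal/mol to -31.5 kcal/mol), 39% in the middle third, 51% in the third at the uphill end (-9.5 kcal/mol to +39.7 kcal/mol); this step's class, at -6.2 kcal/mol, belongs to the last third; for related steps textbooks know this direction, the more downhill the earlier the saddle point, as the Hammond postulate. Eight of ten or more of the steps of this step's class keep within 4 points of its median; allow for as much on a next step of the class; less far the more downhill that next step is.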